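Start with the groups on the reacting atoms, and read them straight off the drawing: `C[c:5]1[n:2][n:11][cH:1][n:8][n:10]1.C[C:4](C)=[CH2:7]>>C[C@:5]12[N:2]=[N:11][C@H:1]([N:8]=[N:10]1)[C:4](C)(C)[CH2:7]2`. What sits on the tetrazine? The ring has six members, four of them nitrogen and two of them carbon. C5 carries a methyl group and C1 carries a hydrogen. Each of these carbons stands between two nitrogens: C5 between N2 and N10, C1 between N11 and N8. And the alkene? Its double bond has two different ends: C7 is a methylene end with two hydrogens, and C4 carries two methyl groups.

So the two ring carbons differ, and the two alkene carbons differ as well. That leaves two ways of joining them. Which one is drawn here? The product answers it: C7 is bonded to C5, and C4 is bonded to C1. The ring carbon with the methyl group thus meets the alkene end without methyl groups, and the ring carbon with the hydrogen meets the end that has two.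

What does the product look like? C5 and C1 are now bridgeheads. C5 holds its methyl group, N2, N10 and C7, and C1 holds its hydrogen, N11, N8 and C4. Three bridges join them: N2 and N11, N10 and N8, and C7 and C4. Nothing leaves: the product holds every atom of the tetrazine and the alkene.

Which bonds have to change? Two bonds form in the same step, C5-C7 and C1-C4. C7-C4 drops to a single bond. How high is the barrier to all of this?

No structure was relaxed in a solvent: each number there rests on single points at the gas-phase geometries and is set against the gas phase; energies are electronic, at B3LYP-D3(BJ)/def2-SVP, the barrier counted from the complex of the two partners; 0.5 kcal/mol or less counts as about the same. For this step the calculation finds a barrier of 16.5 kcal/mol in the gas phase. With the conductor-like model, acetonitrile lowers the barrier by 2.1 kcal/mol; toluene lowers it by 1.0 kcal/mol. With SMD, acetonitrile lowers the barrier by 1.1 kcal/mol; toluene raises it by 0.5 kcal/mol: the second counts as about the same as in the gas phase. The two continuum models part most for toluene: SMD gives a barrier 1.5 kcal/mol higher than the conductor-like model. Charges are IAO charges. The labelled atoms are C5, N2, N11, C1, N8 and N10 of the ring and C4 and C7 of the alkene: at them C5-C7 and C1-C4 form, C7-C4, C5-N2, C5-N10, N8-C1 and N11-C1 drop to single bonds, and N2-N11 and N10-N8 rise to double bonds. The labelled atoms bear about as much charge, whatever its sign, at the transition state as at the reactant end of the path. In every 100 steps computed alike whose labelled atoms bear about as much charge, signs aside, at the transition state, acetonitrile in the conductor-like model lowers the barrier in 51, raises it in 16 and leaves it about the same in 33: this step belongs to the 51 with the lower barrier; in SMD acetonitrile lowers this step's barrier.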